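How does this step go: `c1(c2c(c3c(c1C)OC(=O)c1c([c:2]c(c(C=O)c1O3)OC[CH:5]=[CH2:9])C)[C@H](O)OC2=O)O>>c12c(C(=O)O[C@H]2O)c(c(c2OC(c3c(Oc21)c(c1[c:2](c3C)[C@H:5]([CH2:9])CO1)C=O)=O)C)O`?

Let us begin with the bonds. C5-C2 forms, and it is the one new bond in the drawing. No bond is drawn as breaking. C9-C5 is a double bond on the left and becomes single on the right.

Now look at what sits around those atoms. C2 is a ring carbon that carries the radical and bears no hydrogen. One of its neighbours holds the methyl group, and the other holds the ether oxygen of the allyl group. The formyl group stands on the other neighbour of that oxygen-bearing carbon. C5 is the inner carbon of the allyl group, bonded to the methylene next to the oxygen, and C9 is its terminal methylene. On the right, C9 carries the radical, and C5 belongs to the new ring.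

The drawing shows a five-membered ring closure by an aryl radical on an allyl group.

That leaves some questions to answer in turn. How close are C5 and C2 at the transition state? How much has C9-C5 stretched there? How high is the barrier, and where does the step finish?

Take the double bond of the reactant, which has C9-C5 of length 1.32 Å in the path's first minimum. The transition state has C9-C5 at 1.34 Å at the saddle point and a C5-C2 distance of 2.33 Å at the transition state. The product has C5-C2 at 1.52 Å at the path's product end and a C9-C5 distance of 1.49 Å in the path's last minimum.

As for the energies, barriers start from the minimum at the start of the path, in gas-phase electronic energy. OrbMol v2 (a neural network potential) produced geometries and energies. The computation returns a barrier of 3.0 kcal/mol for closing the ring. The step comes out with a reaction energy of -35.0 kcal/mol, between the two end minima. The path started from one starting conformer. The potential was trained to match ωB97M-V in def2-TZVPD.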